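In the reaction as drawn, `c1ccc(OC)c(c1/[CH:7]=[CH:2]/C(OCC)=O)OCc1c(C)nc(c(C)n1)C.o1[cH:8][cH:4][cH:5][cH:6]1>>C(c1nc(c(nc1C)C)C)Oc1c([C@H:7]2[C@H:2](C(=O)OCC)[C@@H:6]3O[C@H:8]2[CH:4]=[CH:5]3)cccc1OC`, the alkene carbon C2 bears the ethyl ester group and C7 bears an aryl ring, which carries a methoxy group and a second ether group. In the furan, C6 and C8 are the carbons bonded to the ring oxygen, and C4 and C5 lie between them. In the product, C7-C8 and C2-C6 are new bonds, and the ring oxygen bridges C6 and C8. C2-C7 drops to a single bond, C8-C4 and C5-C6 drop to single bonds, and C4-C5 becomes double.

The reaction is a Diels-Alder reaction.

The forecaster reasoned that furan was a poor diene because the step would sacrifice its aromatic stabilisation. It reasoned that one ester group would activate the alkene only weakly. It thought that the electron-rich ring at C7 would weaken that activation. The forecaster expected the aryl group at C7 to add a cost near C8. The forecaster judged that these costs would add to the barrier. Furan was expected to act as the nucleophilic partner, with C7 as the electrophilic site. Bond formation at C7 should place negative charge on C2, next to the ester group. The forecaster concluded that C7-C8 would be the shorter forming bond at the transition state. Energies and structures come from OrbMol v2, a neural network potential. The potential was fitted to ωB97M-V/def2-TZVPD. Energies and geometries both carry a correction from a small network taught on similar steps at the potential's target DFT level.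

What does the transition state look like? The saddle point shows 2.08 Å for C7-C8 and 2.12 Å for C2-C6. The forecast of 2.08 Å for C7-C8 came out right to the printed digit. For the second new bond, the guess of 2.32 Å for C2-C6 was 0.20 Å too long.

How far have the bonds changed in this one structure? Bond orders (Wiberg) and charges are from GFN2-xTB. The new bonds show a bond order of 0.39 for C7-C8 at the transition state and a bond order of 0.35 for C2-C6. The alkene carbons share a bond order of 1.40 for C2-C7. The furan ring carries a bond order of 1.29 for C8-C4, a bond order of 1.56 for C4-C5 and a bond order of 1.30 for C5-C6.

The height of the step comes next. Gas-phase electronic energy is meant, measured from the separate molecules. The calculation shows a 20.2 kcal/mol barrier. The blind forecast of 24.0 kcal/mol for the barrier turned out 3.8 kcal/mol too high. Across the step, the computed balance is an energy of reaction of -9.2 kcal/mol between the separate, relaxed molecules of both sides. A single starting conformer stands behind the barrier. The carbonyl group on the alkene lies away from the diene (exo), and the other approach is not told here.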